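Question: how does the diazo compound `C[CH:5]=[N+:4]=[N-:1]` add to the alkyne `[CH:3]#[C:7]Cc1ccc(Br)cc1`, and where on the path and how high does the transition state lie?

Answer: the reacting atoms form a ring of five atoms, with C5, N4 and N1 from the diazo compound and C7 and C3 from the alkyne. The reaction as drawn is `C[CH:5]=[N+:4]=[N-:1].Brc1ccc(C[C:7]#[CH:3])cc1>>C[C@@H:5]1[N:4]=[N:1][CH:3]=[C:7]1Cc1ccc(Br)cc1`. As drawn, from left to right, this step is a 1,3-dipolar cycloaddition of a diazo compound to an alkyne.

In the diazo compound, C5 carries a methyl group and one hydrogen and is joined to N4, the central nitrogen, which bears the formal positive charge. N1 is the terminal nitrogen and bears the formal negative charge. In the alkyne, C3 is the terminal carbon and carries a hydrogen, while C7 carries the methylene group that links it to the benzene ring with the bromine. Two bonds form, C5-C7 and N1-C3, and they close the five-membered ring of the product, which holds C5, N4, N1, C3 and C7. C5-N4 drops to a single bond. C7-C3 drops to a double bond. In the drawn product, C5 is a ring carbon with the methyl group and its hydrogen, C7 keeps the methylene group, and neither N4 nor N1 bears a formal charge.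

From here on, unless the sentence names something else, read every energy as electronic energy at B3LYP-D3(BJ)/def2-SVP in the gas phase and every barrier as measured from the complex of the two partners. Also, by bond order is meant the Wiberg bond order in the IAO basis.

Along the path, the two distances to follow are C5-C7 and N1-C3. At 26% of the stretch of the path in which the bonds change, the electronic energy at B3LYP-D3(BJ)/def2-SVP in the gas phase is 16.6 kcal/mol above the complex of the two partners, with C5-C7 at 2.35 Å (bond order 0.22), N1-C3 at 2.37 Å (0.20).

Where does the transition state lie? The transition state is reached at 32% of the stretch of the path in which the bonds change.

How high does it stand? The calculation gives a 17.2 kcal/mol barrier in electronic energy above the complex of the two partners at B3LYP-D3(BJ)/def2-SVP in the gas phase, and beside it stands a 19.1 kcal/mol barrier in electronic energy above the complex of the two partners at ωB97M-V/def2-TZVP//B3LYP-D3(BJ)/def2-SVP in the gas phase.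

Is this transition state early or late? At the transition state the two forming bonds stand, on average, at 27% of their change in bond order; under 40% counts as early and over 60% as late, so it is early; the per cent of the stretch measures something else, the place on the way. The path runs in one stage.

Then C5-C7 and N1-C3 are the bonds to read again. At 73% of the stretch of the path in which the bonds change, the electronic energy at B3LYP-D3(BJ)/def2-SVP in the gas phase is 14.6 kcal/mol below the complex of the two partners, with C5-C7 at 1.74 Å (bond order 0.86), N1-C3 at 1.90 Å (0.76). The path goes on beyond the point at 73% of that stretch: the energy there is still 35.7 kcal/mol above the minimum at the product end of the path. In the calculation the step has a reaction energy that comes to -50.3 kcal/mol in electronic energy between the minima at the two ends of the path at B3LYP-D3(BJ)/def2-SVP in the gas phase.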